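Look first at what sits on the reacting atoms. In `Cl[C:2]#[N+:4][O-:1]` the carbon C2 carries a chlorine, N4 bears a formal positive charge and O1 a formal negative one. In `CO/[CH:9]=[CH:6]/[N+](=O)[O-]` the carbon C9 carries a methoxy group and C6 a nitro group. Which bonds must be made? C2-C6 forms and O1-C9 forms, and the product `CO[C@@H:9]1[O:1][N:4]=[C:2](Cl)[C@H:6]1[N+](=O)[O-]` holds a ring of five atoms. The drawn triple bond C2-N4 drops to a double bond, and C6-C9 drops to a single bond.

What would one expect from these structures alone? The forecaster reasoned that the methoxy group pushes electron density toward C6. It reasoned that the nitro group leaves C9 as the electrophilic carbon. The forecaster thought that the oxygen end of the dipole should therefore meet C9 and that the carbon end should meet C6. The chlorine was expected to help the carbon-carbon bond along, so the forecaster expected a barrier on the low side for a cycloaddition. For the reaction energy, the forecaster argued that trading two pi bonds for two sigma bonds should release much energy. It reasoned that the lost conjugation between methoxy and nitro groups should take something back.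

Now to the energies, and to the convention you need for them: what follows is electronic energy at ωB97M-V/def2-TZVP on geometries from B3LYP-D3(BJ)/def2-SVP in the gas phase wherever nothing else is named, with each barrier counted from the separated molecules. The saddle point stands at a barrier in electronic energy above the separated molecules at ωB97M-V/def2-TZVP//B3LYP-D3(BJ)/def2-SVP in the gas phase that comes to 8.4 kcal/mol. On the height of that climb, the blind forecast of 11.0 kcal/mol for the barrier in electronic energy above the separated molecules at ωB97M-V/def2-TZVP//B3LYP-D3(BJ)/def2-SVP in the gas phase was 2.6 kcal/mol too high. Across the whole step the calculation finds a reaction energy of -56.6 kcal/mol in electronic energy between the separate, relaxed molecules of the two sides at ωB97M-V/def2-TZVP//B3LYP-D3(BJ)/def2-SVP in the gas phase. The blind forecast of -42.0 kcal/mol for the reaction energy in electronic energy between the separate, relaxed molecules of the two sides at ωB97M-V/def2-TZVP//B3LYP-D3(BJ)/def2-SVP in the gas phase was 14.6 kcal/mol too high.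

Is that one number the barrier? It is one of several, all for the same saddle point. Zero-point energy is the vibrational energy that a molecule keeps even in its lowest vibrational state. With that term included, going from electronic energy to electronic energy with zero-point energy at B3LYP-D3(BJ)/def2-SVP in the gas phase moves the barrier, counted from the separated molecules, by 0.3 kcal/mol, which counts as about the same. One kind further, going from electronic energy to enthalpy at B3LYP-D3(BJ)/def2-SVP in the gas phase moves the barrier, counted from the separated molecules, by 0.4 kcal/mol, which counts as about the same. Then comes free energy, where going from electronic energy to free energy (harmonic, 1 atm) at B3LYP-D3(BJ)/def2-SVP in the gas phase raises the barrier, counted from the separated molecules, by 13.6 kcal/mol. With the low modes treated after Grimme and the standard state changed, you arrive at a barrier in free energy (low modes after Grimme, 1 M) above the separated molecules at ωB97M-V/def2-TZVP//B3LYP-D3(BJ)/def2-SVP in the gas phase that comes to 19.3 kcal/mol.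

And from where do you count? The two partners can form a complex, which is a starting point of its own. Counting from there yields a barrier in electronic energy above the complex of the two partners at ωB97M-V/def2-TZVP//B3LYP-D3(BJ)/def2-SVP in the gas phase that comes to 13.9 kcal/mol. How far apart do the two zeros lie at the level of the geometries? There counted from the complex of the two partners the barrier in electronic energy at B3LYP-D3(BJ)/def2-SVP in the gas phase is 7.4 kcal/mol higher than counted from the separated molecules. One caution: in a basis of this size each partner borrows the other's basis functions once the two are close, which lowers the complex and the transition state by a few kcal/mol against the separated molecules (basis-set superposition).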